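`CC(=O)[N-:8][N+:2](C)=[CH2:3].COC(=O)C[C:1]#[CH:4]`

The bonds to be made and broken are read from the labelled atoms C1, C4, C3, N2 and N8 in `CC(=O)[N-:8][N+:2](C)=[CH2:3].COC(=O)C[C:1]#[CH:4]>>COC(=O)C[C:1]1=[CH:4][CH2:3][N:2](C)[N:8]1C(C)=O`. As drawn, from left to right, this step is a 1,3-dipolar cycloaddition of an azomethine imine to an alkyne. On the left stand two molecules. In `[CH2:3]=[N+:2](C)[N-:8]C(C)=O`, N2 carries a methyl group and the formal positive charge, and a double bond joins it to C3, a methylene end. N8, bonded to N2, carries the formal negative charge and an acetyl group. The partner `[CH:4]#[C:1]CC(=O)OC` is a methyl ester whose chain ends in an alkyne: C4 bears one hydrogen, and C1 bears a methylene group that links it to the ester carbonyl. On the right stands one molecule with no formal charges, `COC(=O)C[C:1]1=[CH:4][CH2:3][N:2](C)[N:8]1C(C)=O`. It contains a five-membered ring with two adjacent nitrogens. Two bonds form, C3-C4 and N8-C1, and no bond is lost outright. C3-N2 drops to a single bond, and C4-C1, triple on the left, drops to a double bond. The new bonds pair the hydrogen-bearing alkyne carbon C4 with the methylene end C3, and the substituted alkyne carbon C1 with the acetyl-bearing nitrogen N8. A reaction energy is the difference between the separate, relaxed molecules of the two sides; the energies are electronic, in the gas phase; the geometries come from B3LYP-D3(BJ)/def2-SVP and stay the same at both levels. This step's reaction energy is -68.2 kcal/mol at B3LYP-D3(BJ)/def2-SVP and -59.0 kcal/mol at B3LYP-D3(BJ)/def2-TZVP, a shift of +9.2 kcal/mol. For this class (448 counted steps), the median shift is +9.2 kcal/mol and eight of ten fall between +8.2 kcal/mol and +10.2 kcal/mol; among those counted, this step lies inside that span. On a further step of the class, add 9.2 kcal/mol to its reaction energy at B3LYP-D3(BJ)/def2-SVP to estimate the one at B3LYP-D3(BJ)/def2-TZVP, with a margin of 1.0 kcal/mol, as far as that span reaches from the median; such a margin covers the move from one level to the other and says nothing of the error left at the second. Worked on this step, -68.2 kcal/mol plus 9.2 kcal/mol makes -59.0 kcal/mol: the value at B3LYP-D3(BJ)/def2-TZVP, to the tenth; without the median shift the two values lie 9.2 kcal/mol apart.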